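`Br/[CH:2]=[CH:3]/[CH:6]=[CH2:9].CC(=O)OC[CH:1]=[O:4]`

One position varies in this series: the group on C2 of the diene. It is bromo in `C=C/C=C/Br`, hydrogen in `C=CC=C`, chloro in `C=C/C=C/Cl`, methylthio in `C=C/C=C/SC` and fluoro in `C=C/C=C/F`. Each of these dienes meets the same partner, the aldehyde `CC(=O)OCC=O`, and it is the carbonyl group of that aldehyde that adds across the two ends of the diene. The bromo member, with its reacting atoms numbered, is drawn as `Br/[CH:2]=[CH:3]/[CH:6]=[CH2:9].CC(=O)OC[CH:1]=[O:4]>>CC(=O)OC[C@H:1]1[C@@H:2](Br)[CH:3]=[CH:6][CH2:9][O:4]1`, and the hydrogen member as `[CH2:2]=[CH:3][CH:6]=[CH2:9].CC(=O)OC[CH:1]=[O:4]>>CC(=O)OC[C@@H:1]1[CH2:2][CH:3]=[CH:6][CH2:9][O:4]1`. The same numbers serve for all five members.

Two bonds form in each member. C2-C1 forms between the diene carbon that carries the group and the carbonyl carbon. C9-O4 forms between the methylene end of the diene and the carbonyl oxygen. At the transition state the reacting atoms make a ring of six atoms. Within the diene, C2-C3 drops to a single bond, C6-C9 drops to a single bond, and C3-C6 rises to a double bond. In the partner, C1-O4 drops to a single bond. The drawn product is a six-membered ring with one oxygen in it, O4, a double bond between C3 and C6, the varied group on C2 and the acetoxymethyl group on the neighbouring C1. The ester carbonyl of that acetoxymethyl group stays as drawn on both sides of the reaction.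

What differs, then, sits directly on a reacting atom, C2. The atoms C3, C6 and C9 and the whole aldehyde partner are drawn alike in all five members. By the atom attached to C2, the members fall into three groups. In the hydrogen member C2 is a methylene end with two hydrogens, and the diene is symmetrical as drawn. In the bromo, chloro and fluoro members C2 carries a halogen and one hydrogen. In the methylthio member C2 carries a sulfur atom, which in turn bears a methyl group. A further difference appears in the drawn products: C2 becomes a stereocentre next to C1 in the four members with a group other than hydrogen, whereas in the hydrogen member C1 is the one new stereocentre.

This discussion stays with these five members and asks what changes alongside the barrier; it assigns no cause. How high is the barrier for each member, and how wide is the spread? Does the reaction energy change from member to member along with it? And do the charges or the progress of the two new bonds at the transition state differ between the members?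

Here the level is ωB97M-V/def2-TZVP//B3LYP-D3(BJ)/def2-SVP in the gas phase, energies are told in electronic energy and a barrier is measured from the separated molecules, save where something else is named. The barriers come first. In rising order of the barrier in electronic energy above the separated molecules at ωB97M-V/def2-TZVP//B3LYP-D3(BJ)/def2-SVP in the gas phase: the bromo member, 23.5 kcal/mol, and the hydrogen member, 23.5 kcal/mol, and the chloro member, 23.8 kcal/mol, and the fluoro member, 24.1 kcal/mol, and the methylthio member, 24.1 kcal/mol, about the same. The spread of the five values is a range of 0.6 kcal/mol between the lowest and the highest value of the barrier in electronic energy above the separated molecules at ωB97M-V/def2-TZVP//B3LYP-D3(BJ)/def2-SVP in the gas phase in the series. A second set of barriers comes with a range of 0.6 kcal/mol between the lowest and the highest value of the barrier in electronic energy above the separated molecules at B3LYP-D3(BJ)/def2-SVP in the gas phase in the series.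

The next quantity to set beside the barriers is the reaction energy. All five reactions close the same kind of ring from the same partner, and only the group on that ring differs. Does the reaction energy change from member to member along with the barrier? In rising order of the reaction energy in electronic energy between the separate, relaxed molecules of the two sides at ωB97M-V/def2-TZVP//B3LYP-D3(BJ)/def2-SVP in the gas phase: the bromo member, -29.8 kcal/mol; the chloro member, -28.7 kcal/mol, and the methylthio member, -28.6 kcal/mol, and the fluoro member, -28.4 kcal/mol, and the hydrogen member, -27.8 kcal/mol, about the same.

Two further quantities belong to the transition state itself. The bond orders are of Wiberg's kind, in the IAO basis and the charges are IAO charges, at B3LYP-D3(BJ)/def2-SVP. The group sits on C2. What charge does that carbon carry at the transition state? In rising order of the charge on C2 at the transition state: the hydrogen member, -0.29 e; the methylthio member, -0.26 e; the bromo member, -0.22 e; the chloro member, -0.17 e; the fluoro member, 0.13 e.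

What of O4, the atom at the other new bond, drawn alike in every member? The optimised structures have O4 with a charge of -0.44 e at the transition state of the bromo member, O4 with a charge of -0.45 e at the transition state of the hydrogen member and O4 with a charge of -0.44 e at the transition state of the chloro member. For the two remaining members the calculation has O4 with a charge of -0.43 e at the transition state of the methylthio member and O4 with a charge of -0.44 e at the transition state of the fluoro member.

How far have the two new bonds come at the transition state? Each bond has its own value in each member, and the members are read here one bond at a time. At the carbon that bears the group, C2-C1 has covered 46% of the way to its product bond order at the transition state of the bromo member, C2-C1 has covered 47% of the way to its product bond order at the transition state of the hydrogen member and C2-C1 has covered 46% of the way to its product bond order at the transition state of the chloro member. In the two remaining members, C2-C1 has covered 47% of the way to its product bond order at the transition state of the methylthio member and C2-C1 has covered 46% of the way to its product bond order at the transition state of the fluoro member. At the methylene end of the diene, C9-O4 has covered 40% of the way to its product bond order at the transition state of the bromo member, C9-O4 has covered 35% of the way to its product bond order at the transition state of the hydrogen member and C9-O4 has covered 40% of the way to its product bond order at the transition state of the chloro member. There, too, the two remaining members complete the set: C9-O4 has covered 44% of the way to its product bond order at the transition state of the methylthio member and C9-O4 has covered 37% of the way to its product bond order at the transition state of the fluoro member.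

Where, then, does the transition state stand on the path? The transition state is central in all five members.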